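`Cl[C:7]1=[CH:5][CH:1]=[CH:6]C1.FC(F)(F)[CH:4]=[O:9]>>FC(F)(F)[C@@H:4]1[C@:7]2(Cl)C[C@@H:6]([CH:1]=[CH:5]2)[O:9]1`

`C[C:7]1=[CH:5][CH:1]=[CH:6]C1.FC(F)(F)[CH:4]=[O:9]>>C[C@@:7]12C[C@@H:6]([CH:1]=[CH:5]1)[O:9][C@@H:4]2C(F)(F)F`

Read from left to right, both reactions drawn here are of one class: each is a hetero-Diels-Alder reaction of a diene with a heterodienophile.

The chloro member and the methyl member differ in one group: C7 of the five-membered ring carries a chlorine atom in the chloro member and a methyl group in the methyl member, and the rest of the two drawings is identical. In each member the diene is a substituted cyclopentadiene, with double bonds C7-C5 and C1-C6 and a methylene carbon linking C6 to C7. The partner is trifluoroacetaldehyde, whose carbon C4 bears the trifluoromethyl group and a hydrogen and is double-bonded to the oxygen O9. In both members two bonds form: C7-C4 joins one end of the diene to the aldehyde carbon, and C6-O9 joins the other end to the oxygen. No bond breaks outright. C7-C5, C1-C6 and C4-O9 each drop to a single bond, and C5-C1 rises to a double bond. The varied group stands directly on C7, an atom that gains a bond. Each product is a bridged bicyclic ether: a six-membered ring of C7, C5, C1, C6, O9 and C4, spanned by the methylene carbon, with the chlorine atom or the methyl group on the bridgehead C7 and the trifluoromethyl group on the neighbouring C4.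

The geometries come from B3LYP-D3(BJ)/def2-SVP for both levels; the numbers compared are electronic energies in the gas phase; both members' barriers are counted from the separated molecules; a gap is called only where it is larger than 1.0 kcal/mol. The members are compared by their exo transition states, and the endo ones are left out.

At B3LYP-D3(BJ)/def2-SVP one finds a barrier of 11.1 kcal/mol for the chloro member and of 8.6 kcal/mol for the methyl member: the two lie 2.5 kcal/mol apart, and the methyl member has the lower barrier.

The barriers at ωB97M-V/def2-TZVP are 16.5 kcal/mol for the chloro member and 13.9 kcal/mol for the methyl member; the methyl member's is the lower by 2.6 kcal/mol.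

The barriers move by +5.4 kcal/mol for the chloro member and by +5.3 kcal/mol for the methyl member between B3LYP-D3(BJ)/def2-SVP and ωB97M-V/def2-TZVP; with its sign, as the methyl member's barrier less the chloro member's, the gap reads -2.5 kcal/mol and then -2.6 kcal/mol: a move of 0.1 kcal/mol.

For the 509 pairs counted in this class, which 516 reactions make up, the same change of level moves a barrier by 5.1 kcal/mol in the median and a pair's gap by 0.5 kcal/mol, sizes without sign; eight of ten gaps move by 0.9 kcal/mol or less; 357 of the pairs have a gap that is called at B3LYP-D3(BJ)/def2-SVP: at ωB97M-V/def2-TZVP the order is kept in 331 of these, turned round in 1 and too close to call in 25; this pair is among those counted.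

For a further pair of this class, the gap at B3LYP-D3(BJ)/def2-SVP carries over to ωB97M-V/def2-TZVP as it is, within 0.9 kcal/mol in eight cases of ten; against a gap's 0.5 kcal/mol, a barrier's own median move is 5.1 kcal/mol: twice as much or more; these numbers are on the change of level alone, not on how true either level is.

This pair's gap moves by 0.1 kcal/mol, within the 0.9 kcal/mol that eight of ten keep; the pair's order holds: the methyl member has the lower barrier at B3LYP-D3(BJ)/def2-SVP and at ωB97M-V/def2-TZVP.

How often such an estimate holds was counted on some computed cases of the class; for further cases it may hold less often.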